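`CC(C)[N:5]=[N+:9]=[N-:8].C[C:2]#[CH:4]>>CC(C)[n:5]1[n:9][n:8][cH:4][c:2]1C`

`Fc1ccc([N:5]=[N+:9]=[N-:8])cc1.C[C:2]#[CH:4]>>C[c:2]1[n:5](-c2ccc(F)cc2)[n:9][n:8][cH:4]1`

Read from left to right, both reactions drawn here are of one class: each is a 1,3-dipolar cycloaddition of an azide to an alkyne.

Same in both: the alkyne is propyne, with C2 as its internal carbon, carrying the methyl group, and C4 as its terminal carbon, carrying the hydrogen. Same too is the azide chain, N5, N9 and N8 in a row, with N9 in the middle and N5 as the end that carries the substituent. Two new bonds form in each reaction: N5-C2 and N8-C4. No bond breaks in the drawing; the links between C2 and C4, N5 and N9, and N9 and N8 all end up inside the new ring.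

What differs is the group on N5, an atom that takes one of the new bonds, so the group sits directly on a reacting atom. In the isopropyl member it is an isopropyl group, bonded to N5 through its central carbon, which carries two methyl groups. In the 4-fluorophenyl member it is a benzene ring bonded to N5 through one ring carbon, with fluorine on the ring carbon opposite. Each product is a triazole, a five-membered ring of N5, N9, N8, C4 and C2. The varied group stays on N5, next to C2 with its methyl group, and C4 keeps its hydrogen.

The zero of both barriers is the separated molecules; the energies at both levels rest on the geometries optimised at B3LYP-D3(BJ)/def2-SVP; two barriers that lie 1.0 kcal/mol or less apart count as too close to call; the barriers are given in electronic energy, in the gas phase. For the isopropyl member the barrier at B3LYP-D3(BJ)/def2-SVP is 14.8 kcal/mol, for the 4-fluorophenyl member it is 14.3 kcal/mol: the two lie 0.5 kcal/mol apart, too close to call. The isopropyl member comes to a barrier of 18.7 kcal/mol at B3LYP-D3(BJ)/def2-TZVP, the 4-fluorophenyl member to one of 17.6 kcal/mol: the two lie 1.1 kcal/mol apart, and the 4-fluorophenyl member has the lower barrier. The barriers move by +3.9 kcal/mol for the isopropyl member and by +3.3 kcal/mol for the 4-fluorophenyl member between B3LYP-D3(BJ)/def2-SVP and B3LYP-D3(BJ)/def2-TZVP: the gap (the 4-fluorophenyl member's barrier less the isopropyl member's) goes from -0.5 kcal/mol to -1.1 kcal/mol and so moves by 0.6 kcal/mol. Among 510 counted pairs that 385 reactions of the class form, a barrier's move has a median size of 3.9 kcal/mol, a gap's move one of 0.3 kcal/mol, and eight of ten gaps move by no more than 0.7 kcal/mol; 267 of the pairs have a gap that is called at B3LYP-D3(BJ)/def2-SVP: at B3LYP-D3(BJ)/def2-TZVP the order is kept in 217 of these, turned round in 1 and too close to call in 49; this pair is one of those counted. If a further pair of this class is in question, what the gap is at B3LYP-D3(BJ)/def2-SVP serves as the estimate at B3LYP-D3(BJ)/def2-TZVP, and eight of ten stay within 0.7 kcal/mol of that; a single barrier is another matter: its median move, 3.9 kcal/mol, is at least twice the gap's, 0.3 kcal/mol; what is counted is what the change of level does to a pair's gap, not the error of either level. Worked on this pair: a move of 0.6 kcal/mol, within the allowance of 0.7 kcal/mol; at B3LYP-D3(BJ)/def2-SVP the two are too close to call; at B3LYP-D3(BJ)/def2-TZVP the 4-fluorophenyl member has the lower barrier.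

How often such an estimate holds was counted on some computed cases of the class; for further cases it may hold less often.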